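Start with what sits around the reacting atoms. In `Br[C:7]#[N+:3][O-:1]` the carbon C7 carries a bromine and is joined to N3, which bears a formal positive charge, and N3 is joined to O1, which bears the negative one. In `C[C:4]1=[CH:9]C1` the double bond C4-C9 lies inside a ring of three carbons; C4 carries a methyl group and C9 a hydrogen. Two bonds form, C7-C4 and O1-C9, and the product `C[C@:4]12C[C@H:9]1[O:1][N:3]=[C:7]2Br` has a ring of five atoms that shares the edge between C4 and C9 with the ring of three. The bromine stays on C7, next to the carbon that bears the methyl group.

From the structures alone, the forecaster reasoned that only pi bonds are given up while two sigma bonds are made. It thought the small ring alkene would already be bent toward the shape of the product, so that it would need to distort very little on the way up. The barrier was therefore expected to lie under that of an ordinary alkene with the same dipole. The forecaster argued that opening the ring double bond would release extra energy on top of the usual gain, so the reaction energy should be more negative than for a normal ring closure of this kind.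

Before any figure, the convention: energies are given in electronic energy at ωB97M-V/def2-TZVP//B3LYP-D3(BJ)/def2-SVP in the gas phase, unless something else is named, and a barrier is counted from the separated molecules. For this addition the calculation gives a barrier in electronic energy above the separated molecules at ωB97M-V/def2-TZVP//B3LYP-D3(BJ)/def2-SVP in the gas phase that comes to 9.3 kcal/mol. The blind forecast of 8.0 kcal/mol for the barrier in electronic energy above the separated molecules at ωB97M-V/def2-TZVP//B3LYP-D3(BJ)/def2-SVP in the gas phase lies 1.3 kcal/mol under the calculated value and counts as a hit. For the energy of the whole step, the blind forecast of -66.0 kcal/mol for the reaction energy in electronic energy between the separate, relaxed molecules of the two sides at ωB97M-V/def2-TZVP//B3LYP-D3(BJ)/def2-SVP in the gas phase lies 15.2 kcal/mol over the calculated value.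

That barrier is one of several ways to quote the same saddle point. With the vibrational ground level included, going from electronic energy to electronic energy with zero-point energy at B3LYP-D3(BJ)/def2-SVP in the gas phase moves the barrier, counted from the separated molecules, by 0.7 kcal/mol, which counts as about the same. On to heat content: going from electronic energy to enthalpy at B3LYP-D3(BJ)/def2-SVP in the gas phase moves the barrier, counted from the separated molecules, by 0.1 kcal/mol, which counts as about the same. The next kind is another matter, as going from electronic energy to free energy (harmonic, 1 atm) at B3LYP-D3(BJ)/def2-SVP in the gas phase raises the barrier, counted from the separated molecules, by 12.5 kcal/mol. Soft vibrations can be handled in the manner of Grimme: the entropy of each vibration is placed between that of a harmonic oscillator and that of a free rotor, closer to the rotor the softer the vibration is, while zero-point energy and enthalpy stay harmonic. Treated that way, going from electronic energy to free energy (low modes after Grimme, 1 atm) at B3LYP-D3(BJ)/def2-SVP in the gas phase raises the barrier, counted from the separated molecules, by 12.2 kcal/mol. With the other standard state as well, the saddle point has a barrier in free energy (low modes after Grimme, 1 M) above the separated molecules at ωB97M-V/def2-TZVP//B3LYP-D3(BJ)/def2-SVP in the gas phase that comes to 19.6 kcal/mol.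

Next, the method, with the structures left untouched: on the geometries optimised at B3LYP-D3(BJ)/def2-SVP, the saddle point's and those of the minima on both sides, the barrier in electronic energy above the separated molecules in the gas phase comes to 4.7 kcal/mol at B3LYP-D3(BJ)/def2-SVP, 6.5 kcal/mol at B3LYP-D3(BJ)/def2-TZVP, 7.2 kcal/mol at PBE0-D3(BJ)/def2-TZVP, 8.9 kcal/mol at ωB97X-D/def2-SVP and 9.3 kcal/mol at ωB97M-V/def2-TZVP.

Finally the surroundings. For the weakly polar medium, going from the gas phase to a conductor-like polarizable continuum model of toluene at B3LYP-D3(BJ)/def2-SVP, in electronic energy, moves the barrier, counted from the separated molecules, by 0.9 kcal/mol, which counts as about the same. For the polar one, going from the gas phase to a conductor-like polarizable continuum model of acetonitrile at B3LYP-D3(BJ)/def2-SVP, in electronic energy, raises the barrier, counted from the separated molecules, by 1.6 kcal/mol.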